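`c1ccc([C:6]2=[CH:3]C[CH:4]=[CH:2]2)cc1.[CH2:7]=[O:8]`

Two bonds have to be made in this step: C3-C7 forms and C4-O8 forms. They join the five-membered carbocycle `[CH:4]1=[CH:2][C:6](c2ccccc2)=[CH:3]C1`, which carries a phenyl group on C6, to the carbonyl compound `[CH2:7]=[O:8]`. In the drawn structures C3-C6 drops to a single bond and C2-C4 drops to a single bond, while C6-C2 rises to a double bond. C7-O8 drops to a single bond as well. The product `[CH:2]1=[C:6](c2ccccc2)[C@H:3]2[CH2:7][O:8][C@@H:4]1C2` is bicyclic, with O8 and C7 built into the new bridge.

All of this passes through one saddle point, yet its height can be quoted in several ways. How high is it when only the electrons are counted? How does that figure move as vibrational and thermal terms are brought in, one kind of energy at a time? What difference comes from the handling of the low modes, and from the standard state?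

A convention is needed before any figure is quoted: energies are given in electronic energy at ωB97M-V/def2-TZVP//B3LYP-D3(BJ)/def2-SVP in the gas phase, unless something else is named, and a barrier is counted from the separated molecules. On that footing the calculation finds a 14.9 kcal/mol barrier in electronic energy above the separated molecules at ωB97M-V/def2-TZVP//B3LYP-D3(BJ)/def2-SVP in the gas phase.

Zero-point energy is the vibrational energy that a molecule keeps even in its lowest vibrational state. With this term included, the saddle point stands at an 18.0 kcal/mol barrier in electronic energy with zero-point energy above the separated molecules at ωB97M-V/def2-TZVP//B3LYP-D3(BJ)/def2-SVP in the gas phase. For the enthalpy, going from electronic energy to enthalpy at B3LYP-D3(BJ)/def2-SVP in the gas phase raises the barrier, counted from the separated molecules, by 1.8 kcal/mol. The computed result there is a 16.7 kcal/mol barrier in enthalpy above the separated molecules at ωB97M-V/def2-TZVP//B3LYP-D3(BJ)/def2-SVP in the gas phase.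

The free energy comes next, and going from electronic energy to free energy (harmonic, 1 atm) at B3LYP-D3(BJ)/def2-SVP in the gas phase raises the barrier, counted from the separated molecules, by 14.8 kcal/mol. This leaves a 29.7 kcal/mol barrier in free energy (harmonic, 1 atm) above the separated molecules at ωB97M-V/def2-TZVP//B3LYP-D3(BJ)/def2-SVP in the gas phase. A second treatment of the soft vibrations yields a 29.9 kcal/mol barrier in free energy (low modes after Grimme, 1 atm) above the separated molecules at ωB97M-V/def2-TZVP//B3LYP-D3(BJ)/def2-SVP in the gas phase.

The standard state remains. In the harmonic treatment the same saddle point is quoted as a 27.8 kcal/mol barrier in free energy (harmonic, 1 M) above the separated molecules at ωB97M-V/def2-TZVP//B3LYP-D3(BJ)/def2-SVP in the gas phase. The corresponding figure from the other treatment is a 28.0 kcal/mol barrier in free energy (low modes after Grimme, 1 M) above the separated molecules at ωB97M-V/def2-TZVP//B3LYP-D3(BJ)/def2-SVP in the gas phase.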